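`Clc1cccc([C:3]2=[C:6](Cl)[C@@H:4]3CC[C@H:1]2[C:7]3=[O:8])c1`

What happens to the carbonyl bridge of this chlorinated bicyclic ketone, and how high is the climb?

Let us begin with the drawing and read it slowly, one atom at a time. A chlorine sits on C6, and a phenyl ring carrying a chlorine of its own sits on C3. C3 and C6 share the drawn double bond. C3 is bonded to the bridgehead C1, and C6 is bonded to the other bridgehead, C4. Each bridgehead carries one hydrogen. Now count what joins the two bridgeheads. C7 with its oxygen O8 is a bridge of one atom, two methylene groups form a bridge of two atoms, and C3 with C6 forms the third bridge. So the carbonyl carbon is held to the rest of the skeleton by two single bonds, C4-C7 and C1-C7. Here is the step as drawn, with labels on the reacting atoms: `Clc1cccc([C:3]2=[C:6](Cl)[C@@H:4]3CC[C@H:1]2[C:7]3=[O:8])c1>>[O+:8]#[C-:7].Clc1cccc([C:3]2=[CH:1]CC[CH:4]=[C:6]2Cl)c1`.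

The step drawn here, read from left to right, is a cheletropic loss of carbon monoxide from a cyclic ketone to a diene.

Now read the right side against the left. Two bonds break, C4-C7 and C1-C7. C7 leaves with O8 as carbon monoxide, and C7-O8 is drawn double on the left and triple on the right. In the remaining molecule C3-C1 rises to a double bond, and so does C4-C6, while C6-C3 drops to a single bond. The chlorine stays on C6 and the phenyl ring stays on C3. The ring that remains has six members, two double bonds and two methylene groups.

Before any number comes in, think about what one might expect from these structures alone. From the structures one would expect a single concerted event with no intermediate. The forecaster reasoned that the aryl group on C3 should stabilize developing electron density better than the chlorine on C6. It reasoned that C1-C7 should therefore stretch ahead of C4-C7. The forecaster argued that two sigma bonds would have to stretch before the new pi system paid back, and it concluded that the transition state should lie near the middle of the path. The forecaster also reasoned that conjugation of the substituents in the diene should take some energy off the barrier.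

Now let us walk along the path, starting from the ketone. Energies are given in electronic energy at B3LYP-D3(BJ)/def2-SVP in the gas phase, unless something else is named, and a barrier is counted from the minimum at the reactant end of the path. Bond orders are Wiberg bond orders in the IAO basis.

Keep your eye on the two bonds to C7, the only ones on this drawing that break. Where do they stand on the way up? At 26% of the stretch of the path in which the bonds change the electronic energy at B3LYP-D3(BJ)/def2-SVP in the gas phase is 25.7 kcal/mol above the minimum at the reactant end of the path, with C4-C7 at 1.92 Å (bond order 0.64), C1-C7 at 1.77 Å (0.75).

Next, look for the top of the climb. Where does the transition state lie? The transition state comes at 50% of the stretch of the path in which the bonds change. The climb to that saddle point comes out in the calculation as a 35.7 kcal/mol barrier in electronic energy above the minimum at the reactant end of the path at B3LYP-D3(BJ)/def2-SVP in the gas phase, next to a 38.1 kcal/mol barrier in electronic energy above the minimum at the reactant end of the path at ωB97M-V/def2-TZVP//B3LYP-D3(BJ)/def2-SVP in the gas phase. On the height itself, the blind forecast of 33.0 kcal/mol for the barrier in electronic energy above the minimum at the reactant end of the path at B3LYP-D3(BJ)/def2-SVP in the gas phase was 2.7 kcal/mol too low. The blind forecast that the transition state would be central holds: judged by how far the bond changes have come, the transition state is central.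

Now take the timing: do the two bonds to C7 change in one go, or one after the other? Each bond can be timed by the place where it passes the middle of its change. C4-C7 reaches half of its change at 42% of the stretch of the path in which the bonds change, and C1-C7 reaches half of its change at 47% of that stretch. The blind forecast that the path would run in one stage holds: along the path the bonds change in one stage. Regarding the sequence of the two bonds, the forecast that C1-C7 would change before C4-C7 along the path is one that the numbers lean against: they put C4-C7 ahead, though not by enough on every measure for a firm call.

One more place remains to be visited, on the way down from the top, at the far end of the stretch. What is left there of the two bonds to C7? At 98% of the stretch of the path in which the bonds change the electronic energy at B3LYP-D3(BJ)/def2-SVP in the gas phase is 20.5 kcal/mol above the minimum at the reactant end of the path, with C4-C7 at 2.67 Å (bond order 0.05), C1-C7 at 2.61 Å (0.06). The point at 98% of that stretch is not the path's end: its energy stands 10.4 kcal/mol above the minimum at the product end of the path. The calculation finds a 10.1 kcal/mol reaction energy in electronic energy between the minima at the two ends of the path at B3LYP-D3(BJ)/def2-SVP in the gas phase.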